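The alkene `COC(=O)[C:1](OC(C)=O)=[CH2:5]` carries two substituents on one carbon: C1 bears a methyl ester group and an acetoxy group, the latter attached through its oxygen, while its neighbour C5 is a bare methylene end. The azide `C[N:9]=[N+:3]=[N-:7]` has a chain of three nitrogen atoms with a substituent at one end only: the methyl group stands on N9, N3 occupies the middle of the chain with a formal positive charge, and N7 at the open end bears a formal negative charge. The reaction as drawn is `C[N:9]=[N+:3]=[N-:7].COC(=O)[C:1](OC(C)=O)=[CH2:5]>>COC(=O)[C@:1]1(OC(C)=O)[N:9](C)[N:3]=[N:7][CH2:5]1`.

Each end of the nitrogen chain meets one carbon of the alkene. N9, the nitrogen with the methyl group, bonds to C1, the carbon with the two substituents, and N7, the nitrogen with no substituent, bonds to the methylene carbon C5. The product is a triazoline, and its five-membered ring runs through C1, N9, N3, N7 and C5. The double bond of the drawn product lies between N3 and N7, and N9 is a ring nitrogen with three single bonds, to C1, to N3 and to its methyl group. C1 keeps its two substituents and has four neighbours other than hydrogen: the ester carbon, the acetoxy oxygen, N9 and C5. It is the one stereocentre drawn. C5 still carries its two hydrogens, now as a ring methylene group. The product holds every atom of both starting molecules and is drawn with no formal charge on any atom.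

The drawn structures state which bonds change and leave open how high the barrier stands. The calculation describes the carbonyl group of the methyl ester as s-trans to the reacting C1-C5 double bond in the transition state, with the reacting atoms forming a ring of five atoms at the saddle point.

Energies are electronic, at B3LYP-D3(BJ)/def2-SVP; the barrier is counted from the complex of the two partners; each number in a solvent rests on single points at the gas-phase geometries and is set against the gas phase; 0.5 kcal/mol or less counts as about the same. The calculation finds a barrier of 19.2 kcal/mol in the gas phase for this step. For acetonitrile, the conductor-like model raises the barrier by 0.2 kcal/mol; SMD lowers it by 0.4 kcal/mol: both count as about the same as in the gas phase. For toluene, the conductor-like model raises the barrier by 0.1 kcal/mol; SMD lowers it by 0.7 kcal/mol: the first counts as about the same as in the gas phase. Acetonitrile and toluene leave the barrier about where the other does, 0.1 kcal/mol apart, both in the conductor-like model.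

The charges are IAO charges. The labelled atoms are N9, N3 and N7 of the azide chain and C1 and C5 of the alkene, and at them N9-C1 and N7-C5 form, N9-N3 and C1-C5 drop to single bonds, and N3-N7 is drawn as a double bond on either side of the arrow. Signs aside, the labelled atoms bear 0.27 e less charge at the transition state than at the reactant end of the path. In every 100 steps computed alike whose labelled atoms bear over 0.10 e less charge, signs aside, at the transition state, acetonitrile in the conductor-like model lowers the barrier in 31, raises it in 31 and leaves it about the same in 38: this step belongs to the 38 with about the same barrier; in SMD acetonitrile leaves this step's barrier about the same.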